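In `C[CH:4]([C:6](O)=[O:5])[CH:1](NN)[OH:7]` the carbon C1 carries a hydroxyl group, O7-H7, and a hydrazine group, and it is bonded to C4. C4 bears a methyl group and the carboxylic acid carbon C6, whose carbonyl oxygen is O5. The hydroxyl hydrogen and the carbonyl oxygen are thus linked through a chain of the atoms H7, O7, C1, C4, C6 and O5. The products are `C[CH:4]=[C:6](O)[OH:5]` and `NN[CH:1]=[O:7]`, and the drawn structures tell which bonds must change. O5-H7 forms while H7-O7 breaks, so the hydrogen passes from one oxygen to the other. C4-C1 breaks, and this cuts the molecule into its two fragments. C1-O7 rises to a double bond, which gives the carbonyl group of the hydrazide fragment. C6-C4 rises to a double bond and C6-O5 drops to a single bond, which turns the acid group into an alkene carbon bearing two hydroxyl groups. At the saddle point the reacting atoms form a ring of six atoms. The saddle point and the minima on both sides of it were optimised at B3LYP-D3(BJ)/def2-SVP in the gas phase; every other level enters as a single point on those structures. Two questions stay open. How high is the barrier of this fragmentation at the level of the geometries, and what does each of the other two levels make of it? What does the reaction energy come to at each of them? For what comes next, energies are given in electronic energy at B3LYP-D3(BJ)/def2-SVP in the gas phase, unless something else is named, and a barrier is counted from the minimum at the reactant end of the path. For the barriers, with the saddle point and the minima on both sides kept as optimised at B3LYP-D3(BJ)/def2-SVP, the barrier in electronic energy above the minimum at the reactant end of the path in the gas phase comes to 23.8 kcal/mol at B3LYP-D3(BJ)/def2-SVP, 29.3 kcal/mol at M06-2X/def2-TZVP and 31.4 kcal/mol at ωB97M-V/def2-TZVP.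

The reaction energies come next, in the same order of levels. At the level of the geometries the calculation gives a reaction energy of 7.6 kcal/mol in electronic energy between the minima at the two ends of the path at B3LYP-D3(BJ)/def2-SVP in the gas phase. The second level yields a reaction energy of 10.1 kcal/mol in electronic energy between the minima at the two ends of the path at M06-2X/def2-TZVP//B3LYP-D3(BJ)/def2-SVP in the gas phase. The third level yields a reaction energy of 11.1 kcal/mol in electronic energy between the minima at the two ends of the path at ωB97M-V/def2-TZVP//B3LYP-D3(BJ)/def2-SVP in the gas phase.

There remain the shifts of the barrier against the level of the geometries. Set against B3LYP-D3(BJ)/def2-SVP, M06-2X/def2-TZVP//B3LYP-D3(BJ)/def2-SVP raises the barrier, counted from the minimum at the reactant end of the path, by 5.5 kcal/mol, both in electronic energy in the gas phase. Set against B3LYP-D3(BJ)/def2-SVP, ωB97M-V/def2-TZVP//B3LYP-D3(BJ)/def2-SVP raises the barrier, counted from the minimum at the reactant end of the path, by 7.6 kcal/mol, both in electronic energy in the gas phase.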